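The bonds that have to be broken in `O=[C:8]1[C@@H:9]2C[C@@H](Oc3ccccc3)[C@@H:1]([CH:3]=[CH:4]2)[O:7]1>>O=[C:8]=[O:7].c1ccc(O[C@@H]2C[CH:9]=[CH:4][CH:3]=[CH:1]2)cc1` are C9-C8 and C1-O7.

As drawn, from left to right, this step is a retro-Diels-Alder loss of carbon dioxide from the bicyclic adduct of a 2-pyrone and an alkene.

What is the reactant? `O=[C:8]1[O:7][C@@H:1]2[CH:3]=[CH:4][C@H:9]1C[C@H]2Oc1ccccc1` is a bicyclic lactone. Its carbonyl carbon C8 is bonded to C9 and to the ring oxygen O7, and O7 is bonded to C1. Three bridges of two atoms each join the bridgeheads C9 and C1: C8 with O7, the double bond C4-C3, and a two-carbon bridge made up of a methylene group and a carbon that carries a phenoxy group.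

What sits at the reacting atoms? C9 bears one hydrogen, and the methylene group of the two-carbon bridge is attached to it. C1 bears one hydrogen, and the phenoxy-bearing carbon is attached to it. C3 and C4 bear one hydrogen each.

What are the products? `O=[C:8]=[O:7]` is carbon dioxide, made up of C8, O7 and the carbonyl oxygen. `[CH:4]1=[CH:9]C[C@@H](Oc2ccccc2)[CH:1]=[CH:3]1` is a cyclohexadiene whose six-membered ring contains C9, C4, C3, C1, the phenoxy-bearing carbon and the methylene group.

How do the other bonds between the labelled atoms change? O7-C8 rises to a double bond. C9-C4 rises to a double bond, as does C3-C1. C4-C3 drops to a single bond.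

Nothing was optimised in a solvent model: the gas-phase geometries are kept, and the energy in such a model is computed on them as they are; the zero of every barrier is the reactant at its lowest located minimum; one level serves throughout, B3LYP-D3(BJ)/def2-SVP, and the energies are electronic.

For this step a barrier of 30.9 kcal/mol in a conductor-like polarizable continuum model of acetonitrile stands beside one of 31.1 kcal/mol in the SMD (solvation model based on density) continuum model of acetonitrile, a shift of +0.2 kcal/mol with the change of model.

Among the steps counted for the class, 400 in all, the median shift of the barrier is +0.3 kcal/mol; eight of ten lie between +0.1 kcal/mol and +0.4 kcal/mol; this step, itself counted, lies within that span.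

With a further step of the class in view, the class's rule gives that step's barrier in the SMD model of acetonitrile as the one in the conductor-like model of acetonitrile plus 0.3 kcal/mol, plus or minus 0.2 kcal/mol (so far does the span reach from its median); the margin is as wide as the shift scatters in the class and says nothing of a model's accuracy; at 0.2 kcal/mol the margin is over half of the median's 0.3 kcal/mol: the rule says which way the barrier shifts rather than how far.

With this step's own numbers the rule reads 30.9 kcal/mol plus 0.3 kcal/mol, or 31.2 kcal/mol, and the calculation in the SMD model of acetonitrile has 31.1 kcal/mol; the two lie 0.1 kcal/mol apart, inside the margin; without the 0.3 kcal/mol of the rule the gap is 0.2 kcal/mol. On the same geometries the more reliable ωB97M-V/def2-TZVP puts this step's gas-phase barrier 7.3 kcal/mol higher than B3LYP-D3(BJ)/def2-SVP does.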